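Let us put the two molecules on the board and read them as drawn. `CC(=O)[CH:5]=[N+:7]=[N-:9]` has an acetyl group and one hydrogen on C5, and C5 is double-bonded to N7, the central nitrogen, which carries the formal positive charge. N9, the terminal nitrogen, carries the formal negative charge. `CCO[CH:8]=[C:4](C)C` has a double bond between C8 and C4. C8 carries the ethoxy group and one hydrogen, and C4 carries two methyl groups. So the three-atom unit C5, N7, N9 can close onto the two-atom unit C8, C4 and give a five-membered ring, with a new bond at each end.

There are two ways to pair the ends. If C5 pairs with C4, the bonds that form are C5-C4 and N9-C8, as in `CC(=O)[CH:5]=[N+:7]=[N-:9].CCO[CH:8]=[C:4](C)C>>CCO[C@@H:8]1[N:9]=[N:7][C@@H:5](C(C)=O)[C:4]1(C)C`. Along the way C5-N7 drops to a single bond and C4-C8 drops to a single bond. This pairing leads to two products, `CCO[C@@H:8]1[N:9]=[N:7][C@@H:5](C(C)=O)[C:4]1(C)C` on path 3 and `CCO[C@@H:8]1[N:9]=[N:7][C@H:5](C(C)=O)[C:4]1(C)C` on path 4, and as drawn they differ in the configuration at C5. If C5 pairs with C8, the bonds that form are C5-C8 and N9-C4. This pairing also leads to two products, `CCO[C@H:8]1[C@H:5](C(C)=O)[N:7]=[N:9][C:4]1(C)C` on path 1 and `CCO[C@H:8]1[C@@H:5](C(C)=O)[N:7]=[N:9][C:4]1(C)C` on path 2, again differing in the configuration at C5. In the rings of paths 3 and 4, C8 sits beside N9 and C4 beside C5. In the rings of paths 1 and 2, C8 sits beside C5 and C4 beside N9.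

From the structures alone, what ordering would one expect? The forecaster reasoned that the acetyl group would make the diazo compound short of electrons, and that the filled orbital of the alkene would meet the empty orbital of the diazo compound. It reasoned that the empty orbital should be concentrated on C5 and the filled one on C4, but it was probably mistaken about the empty orbital, which in a diazo ketone usually lies more on the terminal nitrogen, here N9. On the forecaster's premise, a contact between C5 and C4 should then leave positive character on C8, and the ethoxy oxygen should stabilise it there. In paths 1 and 2, on the same premise, the positive character would fall on C4 with only alkyl groups to stabilise it, and the forecaster judged that this would cost more than the two methyl groups on C4 would cost in paths 3 and 4. The forecaster expected that paths 3 and 4 would lie well below paths 1 and 2. Within the pairs the forecaster expected that path 3 would lie below path 4 and that path 1 would lie below path 2.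

What follows is electronic energy at ωB97M-V/def2-TZVP on geometries from B3LYP-D3(BJ)/def2-SVP in the gas phase, with each barrier counted from the separated molecules, wherever nothing else is named. The blind forecast that the barriers would rise in the order path 3, path 4, path 1 and path 2 does not hold: in rising order of the barrier in electronic energy above the separated molecules at ωB97M-V/def2-TZVP//B3LYP-D3(BJ)/def2-SVP in the gas phase: path 2, 20.7 kcal/mol, and path 1, 20.9 kcal/mol, about the same; path 4, 22.4 kcal/mol; path 3, 23.8 kcal/mol.

Take paths 1 and 2 as a pair. The barrier in electronic energy above the separated molecules at ωB97M-V/def2-TZVP//B3LYP-D3(BJ)/def2-SVP in the gas phase of path 1 and that of path 2 lie 0.2 kcal/mol apart, which counts as about the same. Path 2 and path 1 lie too close to name a winner. Two further gaps go on the board. The barrier in electronic energy above the separated molecules at ωB97M-V/def2-TZVP//B3LYP-D3(BJ)/def2-SVP in the gas phase of path 2 lies 3.1 kcal/mol below that of path 3. The barrier in electronic energy above the separated molecules at ωB97M-V/def2-TZVP//B3LYP-D3(BJ)/def2-SVP in the gas phase of path 4 lies 1.7 kcal/mol above that of path 2. Across the series we write down a range of 3.1 kcal/mol between the lowest and the highest value of the barrier in electronic energy above the separated molecules at ωB97M-V/def2-TZVP//B3LYP-D3(BJ)/def2-SVP in the gas phase in the series.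

Now the transition states. At each of them the reacting atoms form a ring of five atoms, and the carbonyl group on C5 is s-trans. The charges are IAO charges and the bond orders are of Wiberg's kind, in the IAO basis, at B3LYP-D3(BJ)/def2-SVP. The transition state is early in all four paths. With C5 paired to C4, the calculation finds 2.23 Å for C5-C4 and 2.25 Å for N9-C8 at the transition state of path 3, and at the transition state of path 3, C5-C4 and N9-C8 are about equally far along. The second transition state of this pairing has 2.24 Å for C5-C4 and 2.20 Å for N9-C8 at the transition state of path 4, and at the transition state of path 4, C5-C4 and N9-C8 are about equally far along. The other pairing comes with 2.29 Å for C5-C8 and 2.15 Å for N9-C4 at the transition state of path 1, and with 2.29 Å for C5-C8 and 2.12 Å for N9-C4 at the transition state of path 2.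

Next we look at the two ends of the diazo unit, starting from the carbon that carries the acetyl group. In rising order of the charge on C5 at the transition state: path 1, -0.20 e, and path 2, -0.20 e, about the same; path 3, -0.17 e, and path 4, -0.17 e, about the same. Does the charge on C5 go along with the barrier here?

Among the four paths, in every pair that differs in both, the lower barrier in electronic energy above the separated molecules at ωB97M-V/def2-TZVP//B3LYP-D3(BJ)/def2-SVP in the gas phase goes with the more negative charge on C5 at the transition state; in one further pair the barrier differs though that charge does not.

At the other end of the diazo unit stands N9. In rising order of the charge on N9 at the transition state: path 3, -0.13 e, and path 4, -0.12 e, about the same; path 2, -0.09 e, and path 1, -0.08 e, about the same. And the charge on N9 beside the barrier?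

Among the four paths, in every pair that differs in both, the lower barrier in electronic energy above the separated molecules at ωB97M-V/def2-TZVP//B3LYP-D3(BJ)/def2-SVP in the gas phase goes with the less negative charge on N9 at the transition state; in one further pair the barrier differs though that charge does not.

Now the reaction energies. We write down a reaction energy on path 3 of -29.8 kcal/mol in electronic energy between the separate, relaxed molecules of the two sides at ωB97M-V/def2-TZVP//B3LYP-D3(BJ)/def2-SVP in the gas phase. Next comes a reaction energy on path 4 of -31.1 kcal/mol in electronic energy between the separate, relaxed molecules of the two sides at ωB97M-V/def2-TZVP//B3LYP-D3(BJ)/def2-SVP in the gas phase. Beside them stands a reaction energy on path 1 of -31.8 kcal/mol in electronic energy between the separate, relaxed molecules of the two sides at ωB97M-V/def2-TZVP//B3LYP-D3(BJ)/def2-SVP in the gas phase. The fourth entry is a reaction energy on path 2 of -32.5 kcal/mol in electronic energy between the separate, relaxed molecules of the two sides at ωB97M-V/def2-TZVP//B3LYP-D3(BJ)/def2-SVP in the gas phase. Does the reaction energy go along with the barrier here?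

Among the four paths, in every pair that differs in both, the lower barrier in electronic energy above the separated molecules at ωB97M-V/def2-TZVP//B3LYP-D3(BJ)/def2-SVP in the gas phase goes with the lower reaction energy between the separate, relaxed molecules of the two sides; in one further pair the barrier differs though the reaction energy does not.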